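`O=c1o[cH:4][cH:5][cH:8][cH:2]1.CCOC(=O)/[CH:6]=[CH:9]/C`

Two bonds have to be made, C2-C9 and C4-C6, and none has to be broken, in the reaction `O=c1o[cH:4][cH:5][cH:8][cH:2]1.CCOC(=O)/[CH:6]=[CH:9]/C>>CCOC(=O)[C@H:6]1[C@H:4]2OC(=O)[C@H:2]([CH:8]=[CH:5]2)[C@@H:9]1C`. The step drawn here, read from left to right, is a Diels-Alder reaction of a 2-pyrone with an alkene. The left side holds two molecules. The pyrone is a six-membered ring of five carbons and one oxygen, with a carbonyl oxygen outside the ring on the carbon beside the ring oxygen. The reacting ends of its diene are C4, bonded to the ring oxygen, and C2, bonded to the carbonyl carbon; C5 and C8 stand between them. Written with localised double bonds, the ring carries them at C5-C4 and C2-C8, with C8-C5 single. The alkene is ethyl crotonate, drawn trans across C9-C6: C6 bears the ethyl ester group and C9 bears a methyl group. Each of C2, C4, C6 and C9 bears one hydrogen. The right side holds one molecule, a bicycle in which two bridgehead carbons are linked by three bridges of two atoms each. C2 and C4 are these bridgeheads. One bridge is the ring oxygen with the carbonyl carbon, a lactone; a second is C5 with C8; the third is C6 with C9. The new bonds pair the ends in one way: C2 bonds to the methyl-bearing C9, and C4 bonds to the ester-bearing C6. C5-C4, C2-C8 and C9-C6 each drop to a single bond, and C8-C5 rises to a double bond. C2, C4, C6 and C9 are each drawn in the product with a defined configuration. The geometries come from B3LYP-D3(BJ)/def2-SVP and stay the same at both levels; all energies are electronic energies in the gas phase; each reaction energy is taken between the separate, relaxed molecules of the two sides. At B3LYP-D3(BJ)/def2-SVP this step's reaction energy is -23.1 kcal/mol; at B3LYP-D3(BJ)/def2-TZVP it is -15.8 kcal/mol; the shift is +7.3 kcal/mol. Among the 317 steps counted for this class, the shift has its median at +7.0 kcal/mol; +6.2 kcal/mol to +8.4 kcal/mol holds eight of ten; this step, one of those counted, lies inside that span. Given a further step of the class, add 7.0 kcal/mol to its reaction energy at B3LYP-D3(BJ)/def2-SVP to estimate the one at B3LYP-D3(BJ)/def2-TZVP, with a margin of 1.4 kcal/mol, that span's farthest reach from its median; the margin is on the shift between the two levels alone, not on how accurate either level is. This step by the rule: -23.1 kcal/mol plus 7.0 kcal/mol comes to -16.1 kcal/mol; at B3LYP-D3(BJ)/def2-TZVP the calculation gives -15.8 kcal/mol; 0.3 kcal/mol apart, inside the margin. B3LYP-D3(BJ)/def2-TZVP puts this step's reaction energy too high: on the same geometries ωB97M-V/def2-TZVP gives -28.2 kcal/mol.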